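The bonds to be made in `CC/[CH:1]=[N+:2](\C)[CH2-:9].CO[C:6]#[C:8]C>>CC[C@@H:1]1[N:2](C)[CH2:9][C:8](C)=[C:6]1OC` are C1-C6 and C9-C8, and the drawing shows none that breaks. Two other bonds change in the drawing: C1-N2 drops to a single bond, and C6-C8, a triple bond on the left, is a double bond on the right.

The step drawn here, read from left to right, is a 1,3-dipolar cycloaddition of an azomethine ylide to an alkyne.

Each partner brings its own substituents into the new ring. In the ylide, C1 carries an ethyl group and a hydrogen, N2 carries a methyl group and the formal positive charge, and C9 is a methylene end with the formal negative charge. In the alkyne, C6 carries the methoxy group and C8 a methyl group. The drawing pairs C1 with the methoxy-bearing carbon C6, and the methylene end C9 with the methyl-bearing carbon C8. The product ring holds five atoms: C1, N2, C9, C8 and C6. In that ring N2 stands between C1 and C9, the double bond C6-C8 lies opposite N2, C1 is a stereocentre, and the molecule carries no formal charge.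

The drawing leaves three matters open: where the transition state lies on the path, how high it stands, and how far the two new bonds have come there. The calculation can speak to each of them once its terms are fixed. What follows is electronic energy at B3LYP-D3(BJ)/def2-SVP in the gas phase, with each barrier counted from the complex of the two partners, wherever nothing else is named. The bond orders are of Wiberg's kind, in the IAO basis and the charges are IAO charges. The path runs in one stage.

Where on that path does the transition state lie? The transition state is reached at 21% of the stretch of the path in which the bonds change. The atoms to look at there are the two pairs that have to join, C1 with C6 and C9 with C8. The point at 21% of the stretch of the path in which the bonds change has an electronic energy at B3LYP-D3(BJ)/def2-SVP in the gas phase of 2.2 kcal/mol above the complex of the two partners, with 2.52 Å for C1-C6 (bond order 0.14), 2.74 Å for C9-C8 (0.13).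

How high is the barrier at this transition state? The path itself has a barrier of 2.2 kcal/mol in electronic energy above the complex of the two partners at B3LYP-D3(BJ)/def2-SVP in the gas phase, and beside it stands a barrier of 3.0 kcal/mol in electronic energy above the complex of the two partners at ωB97M-V/def2-TZVP//B3LYP-D3(BJ)/def2-SVP in the gas phase.

How far, in bond order, have the two forming bonds come at the transition state? The two forming bonds have made 13% of their change in bond order at the transition state, on average: by that measure (under 40% early, over 60% late) it is early; where it lies on the way, in per cent of the stretch, is another measure.

What do C1-C6 and C9-C8 look like once the path has passed the transition state? The point at 76% of the stretch of the path in which the bonds change has an electronic energy at B3LYP-D3(BJ)/def2-SVP in the gas phase of 35.1 kcal/mol below the complex of the two partners, with 1.82 Å for C1-C6 (bond order 0.80), 2.00 Å for C9-C8 (0.75). The path goes on beyond the point at 76% of that stretch: the energy there is still 49.7 kcal/mol above the minimum at the product end of the path. For the step as drawn, the calculation gives a reaction energy that comes to -84.8 kcal/mol in electronic energy between the minima at the two ends of the path at B3LYP-D3(BJ)/def2-SVP in the gas phase.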